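In `CS[CH:9]=[C:2]=O` the carbon C9 carries one hydrogen and a methylthio group, and it is doubly bonded to C2, which in turn is doubly bonded to oxygen. In `C[C:8]1=[CH:3]C1` the ring double bond joins C8, which bears a methyl group, to C3, which bears a hydrogen; a methylene group completes the three-membered ring. The product `CS[C@@H:9]1[C:2](=O)[C@H:3]2C[C@@:8]12C` contains a four-membered ring made of C9, C2, C3 and C8, fused to the three-membered ring along C3-C8. Two new bonds, C9-C8 and C2-C3, are therefore needed. C9-C2 drops to a single bond, and C3-C8 drops to a single bond as well.

What would one expect from these drawings alone? The forecaster reasoned that C2 would be the electrophilic site and would reach for the alkene ahead of C9. It thought that the methylthio group would feed electron density toward C9 and make that carbon less eager to bond. The forecaster argued that positive charge developing on the alkene would be better carried by the methyl-bearing C8, so that C9 should capture it afterwards. The forecaster concluded that the path would pass one saddle point and then a stretch in which the second bond closes, in two stages. The forecaster pictured a saddle point with one bond partly made and the other still long, which it judged to be central. The forecaster assumed that opening the cyclopropene double bond would ease the climb, and it expected the ketene to be a reactive partner too.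

Two conventions are needed for what comes next. On energies, barriers are counted from the complex of the two partners; unless something else is named they are given in electronic energy, in the gas phase, at B3LYP-D3(BJ)/def2-SVP. On bonding, bond orders are Wiberg bond orders in the IAO basis.

The place to look at on the reactant side of the path is the top of the energy profile, with attention to the two distances that must become bonds: 19% into the stretch of the path in which the bonds change, the electronic energy at B3LYP-D3(BJ)/def2-SVP in the gas phase stands at 14.1 kcal/mol above the complex of the two partners; C9-C8 is 2.85 Å long (bond order 0.11), C2-C3 is 1.93 Å long (0.41). As the height of this step the optimised saddle point yields a barrier of 14.1 kcal/mol in electronic energy above the complex of the two partners at B3LYP-D3(BJ)/def2-SVP in the gas phase. A single-point evaluation on the same geometry returns a barrier of 18.6 kcal/mol in electronic energy above the complex of the two partners at ωB97M-V/def2-TZVP//B3LYP-D3(BJ)/def2-SVP in the gas phase. On the height, the blind forecast of 12.0 kcal/mol for the barrier in electronic energy above the complex of the two partners at B3LYP-D3(BJ)/def2-SVP in the gas phase came out 2.1 kcal/mol too low. Regarding the location of the saddle point: the blind forecast that the transition state would be central does not hold: judged by how far the bond changes have come, the transition state is early.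

What remains to be seen is how the four-membered ring stands toward the product end, and the distance to watch is C9-C8. In the calculation, 74% into the stretch of the path in which the bonds change, the electronic energy at B3LYP-D3(BJ)/def2-SVP in the gas phase stands at 1.9 kcal/mol below the complex of the two partners; C9-C8 is 2.23 Å long (bond order 0.54), C2-C3 is 1.50 Å long (0.95).

As for the sequence of the two new bonds, the blind forecast that C2-C3 would change before C9-C8 along the path holds: along the path C2-C3 changes before C9-C8. The forecast that the path would run in two stages holds: the path runs in two stages through a single transition state, with no minimum between them.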